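Start with what you can see on the board. The first molecule is `CC[N+:5](=[CH2:4])[O-:9]`. Its nitrogen N5 carries an ethyl group and a positive formal charge, its carbon C4 holds hydrogens and nothing else, and O9 on N5 carries the negative formal charge. The second molecule is `CCOC[C:7]#[CH:8]`, an alkyne with two different ends. C8 holds a hydrogen, while C7 holds the ethoxymethyl group, whose methylene joins C7 to the ether oxygen.

How can these two meet? C4 and O9 are the atoms that reach for the alkyne, and the alkyne offers two ends, which gives you a fork. One way sets O9 on the substituted carbon: `CC[N+:5](=[CH2:4])[O-:9].CCOC[C:7]#[CH:8]>>CCOC[C:7]1=[CH:8][CH2:4][N:5](CC)[O:9]1`. Here C4-C8 forms and O9-C7 forms. Call this one the substituted carbon at oxygen path. The other way sets O9 on the bare carbon: `CC[N+:5](=[CH2:4])[O-:9].CCOC[C:7]#[CH:8]>>CCOC[C:7]1=[CH:8][O:9][N:5](CC)[CH2:4]1`. Here C4-C7 forms and O9-C8 forms. Call this one the substituted carbon at carbon path. Each way, two bonds form and a five-membered ring closes, made of C4, N5, O9, C7 and C8. In both products C4-N5 drops to a single bond, and the triple bond between C7 and C8 is drawn as a double bond.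

Which way should you bet on from the drawings alone? The forecaster reasoned that the carbon-carbon bond would normally run ahead of the carbon-oxygen bond. The forecaster reasoned that the alkyne carbon meeting C4 would then be the tightest position. The forecaster expected that C8 in that position would keep the ethoxymethyl group away from C4 and the ethyl group on N5. The forecaster judged that O9 would bond to the internal carbon of an alkyne like this one. The forecaster thought that C7 would bear partial positive character more easily than C8. The forecaster expected that the substituted carbon at oxygen path would have the lower barrier.

What follows is electronic energy at ωB97M-V/def2-TZVP on geometries from B3LYP-D3(BJ)/def2-SVP in the gas phase, with each barrier counted from the separated molecules, wherever nothing else is named. The blind forecast that the substituted carbon at oxygen path would have the lower barrier does not hold: the barrier in electronic energy above the separated molecules at ωB97M-V/def2-TZVP//B3LYP-D3(BJ)/def2-SVP in the gas phase on the substituted carbon at carbon path, 11.8 kcal/mol, and that on the substituted carbon at oxygen path, 12.5 kcal/mol, are about the same.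

Now walk up to each saddle point and look around. What should you inspect there? You want the two forming bonds, by length and by bond order. The bond orders are of Wiberg's kind, in the IAO basis, at B3LYP-D3(BJ)/def2-SVP.

Take the substituted carbon at oxygen path. The reacting atoms form a ring of five atoms at its transition state, and the optimised structure has lengths of 2.13 Å for C4-C8 and 2.17 Å for O9-C7 at the transition state of the substituted carbon at oxygen path. The same saddle point has a synchronicity of 0.84 at the transition state of the substituted carbon at oxygen path. How far have the new bonds come? On average the two forming bonds stand at 31% of their change in bond order at the transition state of the substituted carbon at oxygen path.

Turn now to the substituted carbon at carbon path, where the reacting atoms again form a ring of five atoms at the transition state. There you find lengths of 2.19 Å for C4-C7 and 2.12 Å for O9-C8 at the transition state of the substituted carbon at carbon path, along with a synchronicity of 0.93 at the transition state of the substituted carbon at carbon path. On average the two forming bonds stand at 31% of their change in bond order at the transition state of the substituted carbon at carbon path. And the two new bonds on this path, taken one against the other? At the transition state of the substituted carbon at carbon path, C4-C7 and O9-C8 are about equally far along.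

Where do these saddle points stand along their paths? The transition state is early in both paths.

Now put the two barriers next to each other. What separates them? The barrier in electronic energy above the separated molecules at ωB97M-V/def2-TZVP//B3LYP-D3(BJ)/def2-SVP in the gas phase of the substituted carbon at oxygen path and that of the substituted carbon at carbon path lie 0.7 kcal/mol apart, which counts as about the same. What can you say about the fork, then? The substituted carbon at carbon path and the substituted carbon at oxygen path lie too close to name a winner.

What sets the two transition states apart? Begin with the balance between the two forming bonds: the synchronicity at the transition state of the substituted carbon at oxygen path, 0.84, is smaller than that at the transition state of the substituted carbon at carbon path, 0.93. And how much bond change has each made overall? The mean share of their change in bond order that the two forming bonds have made at the transition state of the substituted carbon at carbon path, 31%, and that at the transition state of the substituted carbon at oxygen path, 31%, are about the same.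

Next, look at the two ring products, each measured against the starting molecules. The reaction energy in electronic energy between the separate, relaxed molecules of the two sides at ωB97M-V/def2-TZVP//B3LYP-D3(BJ)/def2-SVP in the gas phase on the substituted carbon at carbon path, -51.4 kcal/mol, and that on the substituted carbon at oxygen path, -51.3 kcal/mol, are about the same.

Finally, take the barriers once more, this time at the level that supplied the geometries: the barrier in electronic energy above the separated molecules at B3LYP-D3(BJ)/def2-SVP in the gas phase on the substituted carbon at carbon path, 6.6 kcal/mol, and that on the substituted carbon at oxygen path, 7.0 kcal/mol, are about the same.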